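The reaction as drawn is `COC1C[O:7][CH2:5]1>>CO[C@@H]1C[O+:7]=[C-:5]1.[H][H]`. In the reactant `COC1C[O:7][CH2:5]1`, the reacting carbon C5 is a ring methylene that bears H5a and H5b; one of its ring neighbours is the oxygen O7, and the other is the ring carbon that carries the methoxy group. In this step a hydrogen-hydrogen bond forms, two carbon-hydrogen bonds break and a carbon-oxygen single bond becomes a double bond; the steps of its class, steps that start from one molecule, taken from two public data sets and computed anew, all share this pattern of bonds between the same elements. In the steps of one class the same bonds change and the same ones share an atom; the members have at most 8 non-hydrogen atoms. The reactant holds a four-membered ring of three carbons and one oxygen, with O7 bonded to C5 and to a second ring methylene, and that methylene bonded to the methoxy-bearing carbon, which also carries one hydrogen. H5a and H5b stand on the one carbon C5. The bonds that break are C5-H5a and C5-H5b, and the bond that forms is H5a-H5b, which gives the separate molecule `[H][H]`. C5-O7 rises to a double bond, drawn in `CO[C@H]1[C-:5]=[O+:7]C1` with a formal positive charge on O7 and a formal negative charge on C5, and C5 now bears no hydrogen. The methoxy-bearing carbon is drawn with a defined configuration in this product, and with none in the reactant. At the saddle point, three of the four reacting atoms form a ring, and the fourth lies outside it. One level throughout, B3LYP-D3(BJ)/def2-SVP, geometries and harmonic frequencies included; 298.15 K, an ideal gas at 1 atm; in this class one molecule passes through the saddle point; each barrier is taken from the minimum at the reactant end of the path. The Gibbs free energy of activation is the electronic barrier plus the changes in zero-point energy and thermal enthalpy, plus the entropy term, which is minus the temperature times the change in entropy. For this step the calculation gives 88.3 kcal/mol in electronic energy and 82.1 kcal/mol in free energy: its correction is -6.2 kcal/mol. -6.5 kcal/mol is the median correction over 64 of the class's steps, and -7.2 kcal/mol to -6.1 kcal/mol holds four in five of them; the step told here lies inside that range. With only the electronic barrier of a further step in hand: take off 6.5 kcal/mol, keep 0.7 kcal/mol as margin; at least four of five counted steps lay inside. On this step the rule predicts 81.8 kcal/mol, the calculation finds 82.1 kcal/mol, 0.3 kcal/mol away, inside the margin.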